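`Fc1c(F)c(F)c([C:3](=[CH2:6])[N-:5][N+:7]#[C:4]c2ccccc2)c(F)c1F`

I start with the drawing. C4 carries a phenyl ring and is triple-bonded to N7, which bears the positive charge. N7 is joined to N5, which bears the negative charge. N5 sits on C3. C3 also carries the pentafluorophenyl ring and is double-bonded to C6, a methylene end.

Here is the step: `Fc1c(F)c(F)c([C:3](=[CH2:6])[N-:5][N+:7]#[C:4]c2ccccc2)c(F)c1F>>Fc1c(F)c(F)c([C:3]2=[N:5][N:7]=[C:4](c3ccccc3)[CH2:6]2)c(F)c1F`.

As drawn, from left to right, this step is a 1,5-electrocyclisation of an N-vinyl nitrile imine.

The new bond C4-C6 forms. N5-C3 rises to a double bond, C3-C6 drops to a single bond, and C4-N7 drops to a double bond. The product contains a five-membered ring with both nitrogens in it.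

This step has one saddle point. How high is its barrier? How many numbers can that single barrier take? From where do I count it?

I fix my convention now: the level is ωB97M-V/def2-TZVP//B3LYP-D3(BJ)/def2-SVP in the gas phase and the energies are given in electronic energy, unless something else is named; a barrier is counted from the reactant at its lowest located minimum. My anchor is a barrier of 14.4 kcal/mol in electronic energy above the reactant at its lowest located minimum at ωB97M-V/def2-TZVP//B3LYP-D3(BJ)/def2-SVP in the gas phase.

I move through the kinds of energy one at a time. Zero-point energy comes in, and I write down a barrier of 13.8 kcal/mol in electronic energy with zero-point energy above the reactant at its lowest located minimum at ωB97M-V/def2-TZVP//B3LYP-D3(BJ)/def2-SVP in the gas phase. Going from electronic energy to electronic energy with zero-point energy at B3LYP-D3(BJ)/def2-SVP in the gas phase moves the barrier, counted from the reactant at its lowest located minimum, by 0.6 kcal/mol, which counts as about the same.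

Enthalpy is next, and the calculation places the step at a barrier of 13.1 kcal/mol in enthalpy above the reactant at its lowest located minimum at ωB97M-V/def2-TZVP//B3LYP-D3(BJ)/def2-SVP in the gas phase. Going from electronic energy to enthalpy at B3LYP-D3(BJ)/def2-SVP in the gas phase lowers the barrier, counted from the reactant at its lowest located minimum, by 1.3 kcal/mol.

Now I turn to free energy. With harmonic modes, I get a barrier of 15.4 kcal/mol in free energy (harmonic, 1 atm) above the reactant at its lowest located minimum at ωB97M-V/def2-TZVP//B3LYP-D3(BJ)/def2-SVP in the gas phase. Treating the low modes differently gives a barrier of 14.8 kcal/mol in free energy (low modes after Grimme, 1 atm) above the reactant at its lowest located minimum at ωB97M-V/def2-TZVP//B3LYP-D3(BJ)/def2-SVP in the gas phase.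

One choice remains among the kinds of energy. The standard state of a free energy for dissolved species is the fixed concentration at which each species is counted. With that choice made, I have a barrier of 14.8 kcal/mol in free energy (low modes after Grimme, 1 M) above the reactant at its lowest located minimum at ωB97M-V/def2-TZVP//B3LYP-D3(BJ)/def2-SVP in the gas phase. The harmonic counterpart is a barrier of 15.4 kcal/mol in free energy (harmonic, 1 M) above the reactant at its lowest located minimum at ωB97M-V/def2-TZVP//B3LYP-D3(BJ)/def2-SVP in the gas phase.

Now the zero. The reactant is a single molecule, so there are no two partners to separate. The minimum at the reactant end of the path is a starting point of its own, and from it I count a barrier of 14.5 kcal/mol in electronic energy above the minimum at the reactant end of the path at ωB97M-V/def2-TZVP//B3LYP-D3(BJ)/def2-SVP in the gas phase.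

Where does the step lead?

The step has a reaction energy in electronic energy between the minima at the two ends of the path at B3LYP-D3(BJ)/def2-SVP in the gas phase that comes to -41.1 kcal/mol.

It also has a reaction energy in electronic energy between the minima at the two ends of the path at ωB97M-V/def2-TZVP//B3LYP-D3(BJ)/def2-SVP in the gas phase that comes to -49.9 kcal/mol.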